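At the reactant end two molecules lie side by side, with every bond still as drawn: `[H]/N=C/[C:1](=[CH2:3])/[C:2](CC)=[N:5]/[H]` and dihydrogen, `[H][H]`. In the carbon chain of the imine partner, the methylene carbon C3 is doubly bonded to C1, C1 is singly bonded to C2, and C2 is doubly bonded to the imine nitrogen N5. C2 also carries the ethyl group, and C1 carries a further imine arm that takes no part in what comes.

What has to happen to reach `[H]/N=C/[C:1]([CH3:3])=[C:2](\CC)[NH2:5]`? Reading reactant against product, C3-Ha forms, N5-Hb forms and Hb-Ha breaks. Inside the chain, C3-C1 drops to a single bond, C2-C1 rises to a double bond, and C2-N5 drops to a single bond. The methylene end becomes a methyl group and the imine nitrogen becomes an amino group.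

Which atoms take part? Counting round from C3 through C1, C2, N5, Hb and Ha, and then to C3 again, gives a ring of six atoms at the transition state. The two hydrogens bridge the two ends of a chain of four atoms.

Three questions are open. How does the path run between its two ends? Where on it does the transition state lie? How high is the climb?

Two conventions come in ahead of any number. For the energies, barriers are counted from the complex of the two partners; unless something else is named they are given in electronic energy, in the gas phase, at B3LYP-D3(BJ)/def2-SVP. For the bonds, by bond order is meant the Wiberg bond order in the IAO basis.

How does the path run? The calculation finds that the path has a single stage.

Where do the two hydrogens stand on the way up? The things to look at are the distance from Ha to the methylene carbon, the distance from Hb to the nitrogen, and the bond that joins the two hydrogens. In the calculation, 26% into the stretch of the path in which the bonds change, the electronic energy at B3LYP-D3(BJ)/def2-SVP in the gas phase stands at 15.6 kcal/mol above the complex of the two partners; C3-Ha is 2.05 Å long (bond order 0.07), N5-Hb is 1.73 Å long (0.14), Hb-Ha is 0.80 Å long (0.82).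

Where is the top? According to the calculation, the transition state lies at 54% of the stretch of the path in which the bonds change. Read by the bonds themselves, judged by how far the bond changes have come, the transition state is early.

How high is the top? The calculation gives a 22.0 kcal/mol barrier in electronic energy above the complex of the two partners at B3LYP-D3(BJ)/def2-SVP in the gas phase. Single-point energies on the same geometries give a 28.6 kcal/mol barrier in electronic energy above the complex of the two partners at ωB97M-V/def2-TZVP//B3LYP-D3(BJ)/def2-SVP in the gas phase.

At what place does each of the three bonds to hydrogen pass the middle of its change? For the bond that is given up, Hb-Ha reaches half of its change at 58% of the stretch of the path in which the bonds change. For the two new bonds, N5-Hb reaches half of its change at 62% of that stretch, and C3-Ha reaches half of its change at 66% of that stretch.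

What is left to look at near the product end? The same three distances are worth a second reading there, now with the methyl group and the amino group in view, and with them the energy counted against the starting complex. The calculation shows that 92% into the stretch of the path in which the bonds change, the electronic energy at B3LYP-D3(BJ)/def2-SVP in the gas phase stands at -11.5 kcal/mol above the complex of the two partners; C3-Ha is 1.35 Å long (bond order 0.84), N5-Hb is 1.05 Å long (0.83), Hb-Ha is 1.42 Å long (0.06).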